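In `C[C@@H:8]1[CH:6]=[C:3](c2ccc(F)cc2)[CH2:1][C:5](=O)[O:7]1>>C/[CH:8]=[CH:6]/[C:3](c1ccc(F)cc1)=[CH2:1].O=[C:5]=[O:7]` the bonds to be broken are C1-C5 and C8-O7, and no link between previously unbonded atoms has to be made. As drawn, from left to right, this step is a retro-hetero-Diels-Alder loss of carbon dioxide from a 3,6-dihydro-2-pyranone to a diene.

The reactant `C[C@@H:8]1[CH:6]=[C:3](c2ccc(F)cc2)[CH2:1][C:5](=O)[O:7]1` is a six-membered ring of five carbons and one oxygen. O7 is the ring oxygen of an ester group, and C5 is the carbonyl carbon of that ester, bearing its carbonyl oxygen outside the ring. C1 is a methylene carbon standing between C5 and C3. C3 and C6 are the two ends of the one carbon-carbon double bond in the ring. C8 is bonded to C6 and to O7. C3 bears a para-fluorophenyl group, C6 bears a hydrogen, and C8 bears a methyl group and a hydrogen. C8 is the one stereocentre of the molecule.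

C1-C5 breaks, which parts the ester carbon from the methylene carbon. C8-O7 breaks, which parts the ring oxygen from the carbon bearing the methyl group. The ring is open once both are cut, and the drawn structures then ask for a new arrangement of the double bonds. C3-C6 drops to a single bond. C1-C3 rises to a double bond, and C6-C8 rises to a double bond. O7-C5 rises to a double bond. What is new is a molecule of carbon dioxide, `O=C=O`, and the diene `[CH2:1]=[C:3](/[CH:6]=[CH:8]/C)c1ccc(F)cc1`, whose C1 is now a methylene end and whose C8 is now a trans alkene carbon bearing the methyl group.

Counted from the reactant at its lowest located minimum; in this class one molecule passes through the saddle point; all at B3LYP-D3(BJ)/def2-SVP in the gas phase, the geometries and harmonic frequencies too. The energy that vibrations keep at absolute zero, the zero-point energy, differs between starting point and saddle point: that difference is added. This reaction's barrier: 31.8 kcal/mol in electronic energy, 29.4 kcal/mol with zero-point energy; the correction is -2.4 kcal/mol. In the 491 reactions counted for this class the median correction is -2.5 kcal/mol, four in five from -2.8 kcal/mol to -2.1 kcal/mol. A margin of 0.4 kcal/mol around the electronic barrier less 2.5 kcal/mol took in at least four in five of these reactions: keep it for a further reaction. Here: 31.8 kcal/mol less 2.5 kcal/mol leaves 29.3 kcal/mol, against 29.4 kcal/mol computed: 0.1 kcal/mol apart, inside the margin.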